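How far along its path does the saddle point of this step lie, and where does that place it among steps of its kind?

Let us begin with what sits on the reacting atoms, and for that we need the drawing in front of us: `C[C:4]#[N+:6][CH2-:1].C[C:8]#[C:3]c1ccc(C#N)cc1>>C[C:4]1=[N:6][CH2:1][C:3](c2ccc(C#N)cc2)=[C:8]1C`. The step drawn here, read from left to right, is a 1,3-dipolar cycloaddition of a nitrile ylide to an alkyne.

The ylide `C[C:4]#[N+:6][CH2-:1]` offers a chain of three reacting atoms: C4, N6 and C1. Its two ends differ as drawn. C1 is a methylene end, bearing two hydrogens and the formal negative charge. C4 carries a methyl group and no hydrogen of its own. Between them stands N6, with the formal positive charge and a triple bond to C4.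

The alkyne `C[C:8]#[C:3]c1ccc(C#N)cc1` offers two reacting atoms, C8 and C3, joined by a triple bond. Neither bears a hydrogen. C8 carries a methyl group. C3 carries a phenyl ring, and that ring has a cyano group para to the ring carbon attached to C3. Among the four reacting carbons, then, C4 and C8 each carry a methyl group, C3 the substituted phenyl ring, and C1 hydrogens alone.

Now the bonds. The drawing pairs the ends in one way: C4 goes to C8, joining the two carbons with methyl groups, and C1 goes to C3, joining the methylene end to the carbon with the phenyl ring. In the same step, C4-C8 forms and C1-C3 forms, so two new bonds link the two molecules. No bond is drawn as breaking. C8-C3, a triple bond in the alkyne, stands as a double bond in the product. The triple bond at N6 likewise stands as a double bond there, and the product carries no formal charges.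

The product `C[C:4]1=[N:6][CH2:1][C:3](c2ccc(C#N)cc2)=[C:8]1C` holds a five-membered ring, made of C4, N6, C1, C3 and C8 in that order around it. Around that ring, C4 and C8 each keep a methyl group, C3 keeps the phenyl ring, and C1 is the one ring carbon with hydrogens. The cyano group stands unchanged in the drawing.

Counted from the complex of the two partners, the energies are electronic, at B3LYP-D3(BJ)/def2-SVP in the gas phase; how far a bond has come is measured by the share made of its change in Wiberg bond order from end to end of the path. The step has a barrier of 11.0 kcal/mol and a reaction energy of -84.2 kcal/mol. The saddle point in numbers: C4-C8 2.31 Å (bond order 0.25) and C1-C3 2.67 Å (bond order 0.14). 18%: so far, on the mean, the two forming bonds have come at the saddle point; over 207 steps of the class, computed alike, the median is 19%, and the middle eight tenths run from 16% to 20%: this step lies inside that span. Up to a reaction energy of -86.8 kcal/mol, their median, these steps make up the more downhill half, with saddle points at a median of 18%; the other half at 19%: within a point of each other: in this class the two halves do not part; this step is of the less downhill half. From class to class: of the 167 classes computed alike, the third whose median reaction energies are the most downhill (-107.9 kcal/mol to -35.0 kcal/mol) has its classes' saddle points at a median of 26%, the middle third 39%, the third at the uphill end (-7.8 kcal/mol to +38.4 kcal/mol) 51%; this step's class, at -86.8 kcal/mol, is of the first third; for related steps textbooks know this direction, the more downhill the earlier the saddle point, as the Hammond postulate. Within 3 points of the median of this step's class: there lie eight of ten or more of its steps, and so much a next step of the class has to allow for.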